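Bonds to make and break, read straight off `[CH:3]#[N+:7][CH2-:9].CC(C)(C)C[C:2]#[CH:4]>>CC(C)(C)C[C:2]1=[CH:4][CH:3]=[N:7][CH2:9]1`: C3-C4 and C9-C2 form, two new bonds between the two molecules.

As drawn, from left to right, this step is a 1,3-dipolar cycloaddition of a nitrile ylide to an alkyne.

The nitrile ylide is a three-atom chain of C3, N7 and C9. C3 carries one hydrogen and is joined to N7 by a triple bond. N7 holds a formal positive charge and a single bond to C9. C9 is a methylene end with a formal negative charge. The alkyne is terminal: C4 is its end carbon and carries one hydrogen, and C2 is its inner carbon and carries a methylene that bears a tert-butyl group. C3-C4 joins the two hydrogen-bearing carbons, one from each molecule. C9-C2 joins the methylene end of the ylide to the substituted alkyne carbon. C4-C2, a triple bond in the alkyne, is a double bond in the product. C3 has a double bond to N7 there. The product is a five-membered ring of C2, C4, C3, N7 and C9, with no formal charge on any atom.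

The structures are the gas-phase ones throughout, and a solvent model is laid on them in single-point calculations; as its zero a barrier has the separated molecules; every barrier here is an electronic energy at B3LYP-D3(BJ)/def2-SVP. This step has a barrier of 8.1 kcal/mol in the gas phase and one of 9.4 kcal/mol in a conductor-like polarizable continuum model of toluene: the change of medium shifts the barrier by +1.3 kcal/mol. Taking the 305 counted steps of the class together, the median of the shifts is +1.0 kcal/mol, and +0.6 kcal/mol to +1.4 kcal/mol is the span of eight in ten; this step is one of the counted; it lies within that span. With a further step of the class in view, the barrier in the conductor-like model of toluene is estimated as the one in the gas phase plus 1.0 kcal/mol, in most cases within 0.4 kcal/mol, the farthest that the span runs from its median; the margin speaks of the shift alone and leaves open whether the continuum model is right. With this step's own numbers the rule reads 8.1 kcal/mol plus 1.0 kcal/mol, or 9.1 kcal/mol; computed in the conductor-like model of toluene, the barrier is 9.4 kcal/mol; the two lie 0.3 kcal/mol apart, inside the margin; without the 1.0 kcal/mol of the rule the gap is 1.3 kcal/mol.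

How often such an estimate holds was counted on some computed cases of the class; for further cases it may hold less often.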